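The bonds to make and break stand in the labels of `O=[N+]([O-])c1cccc([C@H:6]2[CH:7]=[CH:9][CH2:3][N:1]=[N:5]2)c1>>O=[N+]([O-])c1cccc(/[CH:6]=[CH:7]/[CH:9]=[CH2:3])c1.[N:1]#[N:5]`: C6-N5 and C3-N1 are the two that break. The step drawn here, read from left to right, is a retro-Diels-Alder loss of dinitrogen from a 3,6-dihydropyridazine to a diene.

The starting molecule holds one six-membered heterocyclic ring, and its ring atoms run C6, C7, C9, C3, N1, N5 and back to C6. Two double bonds sit in that ring: C7-C9 between two carbons, and N1-N5 between the two nitrogens, on the opposite side of the ring. N5 is bonded to C6, N1 is bonded to C3, and neither nitrogen carries a hydrogen. C6 is the stereocentre: it holds one hydrogen and a benzene ring, and that benzene ring has a nitro group meta to the point of attachment. C3 is a methylene with two hydrogens. C7 and C9 each hold one hydrogen.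

No two atoms that start apart get a new bond; every change lies between atoms already joined. The two nitrogens end up as one small molecule of their own, as N1-N5 rises to a triple bond. In the carbon chain, C6-C7 rises to a double bond, C9-C3 rises to a double bond, and C7-C9 drops to a single bond. C3 is now a methylene end, and C6 is the other end of the diene, with its hydrogen and the nitrophenyl group; the benzene ring and C9 are drawn trans across C6-C7.

Both barriers count from the reactant at its lowest located minimum, at B3LYP-D3(BJ)/def2-SVP, with geometries and harmonic frequencies of that level, as an ideal gas at 298.15 K and 1 atm; in this class one molecule passes through the saddle point. To the electronic barrier are added the changes in zero-point energy and thermal enthalpy and the entropy term, which is minus the temperature times the change in entropy. This step's barrier is 6.2 kcal/mol in electronic energy and 4.2 kcal/mol in free energy: a correction of -2.0 kcal/mol. Taken alone the entropy term amounts to -0.4 kcal/mol; with one molecule, translation is kept and rotation nearly so, and what changes is vibration. -1.9 kcal/mol is the median correction over 337 of the class's steps, and -2.3 kcal/mol to -1.3 kcal/mol holds four in five of them; the step told here lies inside that range. Taking 1.9 kcal/mol off the electronic barrier of each of these steps gave the one in free energy to within 0.6 kcal/mol in at least four cases in five: the margin to keep. Checked on this step itself: 4.3 kcal/mol from the rule, 4.2 kcal/mol from the calculation, a distance of 0.1 kcal/mol, inside the margin.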